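In `c1ccc(-c2cc[c:4]([N+:1]#[C-:8])cc2)nc1>>c1ccc(-c2cc[c:4]([C:8]#[N:1])cc2)nc1`, one bond has to be made and one has to be broken: C4-C8 forms and C4-N1 breaks. As drawn, from left to right, this step is a rearrangement of an isocyanide to a nitrile.

The reactant is a benzene ring with two substituents para to each other: the isocyano group, attached through its nitrogen N1 to the ring carbon C4, and a pyridyl group, attached through the pyridine carbon next to the ring nitrogen. As drawn, N1 carries a formal positive charge and the terminal carbon C8 a formal negative charge. C8 bears no other substituent. The product keeps the benzene ring and the pyridyl group, and it has the cyano group in the place of the isocyano group, now attached through carbon: C4 is bonded to C8, and N1 is the terminal atom. Neither atom of that group carries a formal charge in the product. Both molecules are neutral overall, and they are isomers: no atom enters or leaves.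

Read from the ring outward, the reactant runs C4, N1, C8, and the product runs C4, C8, N1. In this one step C4-C8 forms and C4-N1 breaks. The two atoms of the group are joined to each other by a triple bond in both drawn structures, and the group changes the end by which it is attached. Each structure shows one end of the step, and the path between them is a matter for the calculation.

The surroundings of the reacting atoms are plain as drawn. C4 has two ring carbons as neighbours, each bearing a hydrogen, and neither of them carries a substituent. The one other substituent on that ring is the pyridyl group, on the carbon para to C4. The pyridine nitrogen belongs to the second ring, and none of its bonds changes. The single bond between the two rings stands unchanged in both structures. The reacting atoms are C4, N1 and C8.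

At B3LYP-D3(BJ)/def2-SVP in the gas phase: electronic energies, counted from the minimum at the reactant end of the path; a bond's progress is the share made of its change in Wiberg bond order between the path's two ends. The step has a barrier of 42.0 kcal/mol and a reaction energy of -19.3 kcal/mol. At the saddle point C4-C8 measures 1.63 Å (bond order 0.69) and C4-N1 measures 1.78 Å (bond order 0.45). The 195 steps of its class, computed alike, have a median of 61% for how far the two forming and breaking bonds have come at the saddle point, and eight of ten lie between 53% and 62%; here it is 61% on the mean: this step lies at that median. Three classes, computed alike and ordered by their median reaction energies, each with that median and, behind it, the median of how far the bonds have come at its saddle points: 118 steps of the kind a 1,3-dipolar cycloaddition of a nitrile oxide to an alkyne: -76.2 kcal/mol, 18%; this step's own class, 195 steps: -19.3 kcal/mol, 61%; 42 steps of the kind a Chugaev elimination: +2.6 kcal/mol, 45%.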